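I begin with what the forecaster could see. It had the drawn structures, the list of bonds that change, the level and the medium. It had no number from any calculation.

I read the structures myself. The reactant is `[H]/N=[C:7](\N)[NH:5][C:9](=O)[NH2:2]`. The products are `N=[C:7](N)[NH2:2]` and `O=[C:9]=[NH:5]`. N5 links C7 and C9 in the reactant. N2 is the amino nitrogen on C9. Between reactant and products, C7-N2 forms. N5-C7 breaks. C9-N2 breaks. So the amino group sits on C9 in the reactant and on C7 in the product. N5 stays with C9. The four reacting atoms C7, N5, C9 and N2 make a ring of four at the transition state.

Now the forecast. The forecaster reasoned that a four-membered ring would align the reacting atoms poorly. It reasoned that the overlap between the N2 lone pair and C7 would be weak. The forecaster thought the amino and imino groups on C7 would help that carbon accept N2, though it was probably mistaken about the amino group, whose π donation makes the carbon less electrophilic. The forecaster thought the carbonyl group on C9 would ease the departure of N5. The forecaster judged that the geometric penalty of the ring should outweigh these helps, so it expected a demanding climb. For the geometry, the forecaster pictured N2 sitting between C9 and C7, with both breaking bonds expected to be stretched. The forecaster expected N5-C7 to be the longer of the two, since it thought that bond would release the better-stabilised fragment. The forecaster judged that the transition state would be balanced between the two sides, so it guessed central.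

I turn to the calculation, geometry before anything else. The saddle point shows 1.72 Å for C7-N2 and 1.72 Å for N5-C7 and 1.53 Å for C9-N2 at the transition state. I set the two breaking bonds side by side: C9-N2 at the transition state, 1.53 Å, is shorter than N5-C7, 1.72 Å.

Next, how much bonding is there. I fix the terms: charges are IAO charges and bond orders are Wiberg bond orders in the IAO basis, at B3LYP-D3(BJ)/def2-SVP on the data set's geometries. The calculation gives a C7-N2 bond order of 0.59 at the transition state and an N5-C7 bond order of 0.58. It also gives a C9-N2 bond order of 0.81 and an N5-C9 bond order of 1.36. On how far each has come: C7-N2 stands at 53% of its change in bond order, and N5-C7 stands at 47% of its change in bond order. For the third bond, C9-N2 stands at 28% of its change in bond order. Averaged, the three forming and breaking bonds have made 43% of their change in bond order on average. The calculation also gives a synchronicity of 0.83 at the transition state.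

Now I need energies, and a convention for them: the level is B3LYP-D3/TZVP in the gas phase and the energies are given in electronic energy, unless something else is named; a barrier is counted from the reactant as the data set optimised it on its own. The energies are the RGD1 data set's own, at B3LYP-D3/TZVP; the set assigned the saddle point to this reaction with a trained classifier and reports no path followed from it at a DFT level; bond orders and charges are ours, at B3LYP-D3(BJ)/def2-SVP on the data set's geometries. The calculation gives a 69.1 kcal/mol barrier in electronic energy at B3LYP-D3/TZVP in the gas phase (above the reactant as the data set optimised it on its own). For the two sides it gives a reaction energy of 22.0 kcal/mol in electronic energy at B3LYP-D3/TZVP in the gas phase (between the molecules of the two sides, each as the data set optimised it on its own). For the back reaction it gives a reverse barrier of 47.1 kcal/mol in electronic energy at B3LYP-D3/TZVP in the gas phase (above the separate products, each as the data set optimised it on its own).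

Now the verdicts, one guess at a time. On the height of the climb: the blind forecast of 50.0 kcal/mol for the barrier in electronic energy at B3LYP-D3/TZVP in the gas phase (above the reactant as the data set optimised it on its own) came out 19.1 kcal/mol too low. On the bond from the bridging nitrogen to the amidine carbon: the blind forecast of 1.90 Å for N5-C7 at the transition state came out 0.18 Å too long. On the bond from the carbonyl carbon to the amino nitrogen: the forecast of 1.80 Å for C9-N2 came out 0.27 Å too long. On the look of the saddle point: the blind forecast that the transition state would be central holds: the transition state is central.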